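We begin at the reactant end of the path, with the two partners on the board exactly as drawn: `C/[N+:3]([CH2-:2])=[CH:5]\c1ccccc1.FC(F)[C:9]#[CH:1]>>C[N:3]1[CH2:2][C:9](C(F)F)=[CH:1][C@H:5]1c1ccccc1`. Let us read the left-hand side slowly, atom by atom. One partner is `[CH2-:2]/[N+:3](C)=[CH:5]/c1ccccc1`. N3 carries a methyl group and the formal positive charge. C2 is a methylene end with the formal negative charge, joined to N3 by a single bond. C5 is a carbon with one hydrogen and the phenyl ring, and the bond from C5 to N3 is drawn double. The other partner is `[CH:1]#[C:9]C(F)F`. Here C1 is the terminal carbon with its hydrogen, C9 carries the difluoromethyl group, and C1-C9 is a triple bond. The step drawn here, read from left to right, is a 1,3-dipolar cycloaddition of an azomethine ylide to an alkyne.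

Now we read the right-hand side, `C[N:3]1[CH2:2][C:9](C(F)F)=[CH:1][C@H:5]1c1ccccc1`. Two bonds form, C5-C1 and C2-C9. These new bonds close a ring of five atoms: N3, C2, C9, C1 and C5. C5-N3 drops to a single bond, and C1-C9 is drawn as a double bond in the ring. N3 keeps its methyl group, C9 keeps the difluoromethyl group, and C5 keeps the phenyl ring and is drawn as a stereocentre. The molecule on this side carries no formal charge.

We have the atoms, and we want the energies and the distances along the way. Two conventions go in the corner of the board. Unless the sentence names something else, read every energy as electronic energy at B3LYP-D3(BJ)/def2-SVP in the gas phase and every barrier as measured from the complex of the two partners. Bond orders are Wiberg bond orders in the IAO basis.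

Where along the stretch does the transition state lie? The transition state comes at 22% of the stretch of the path in which the bonds change. How high does it stand? The calculation gives a barrier of 2.1 kcal/mol above the complex of the two partners, in electronic energy at B3LYP-D3(BJ)/def2-SVP in the gas phase. Beside it we write a barrier of 1.6 kcal/mol above the complex of the two partners, in electronic energy at ωB97M-V/def2-TZVP//B3LYP-D3(BJ)/def2-SVP in the gas phase. Is this transition state early or late? Early or late is judged here by the bond orders: on average the two forming bonds have come 16% of their way at the transition state (early under 40%, late over 60%), which makes it early; the place on the way, in per cent of the stretch, is a second measure. The path runs in one stage.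

We walk on along the path, with our eyes on the carbons that are to be joined, C5 with C1 and C2 with C9: the point at 25% of the stretch of the path in which the bonds change has an electronic energy at B3LYP-D3(BJ)/def2-SVP in the gas phase of 2.0 kcal/mol above the complex of the two partners, with 2.48 Å for C5-C1 (bond order 0.20), 2.48 Å for C2-C9 (0.20). We stay with C5-C1 and C2-C9 and write down the next stop: the point at 74% of that stretch has an energy of -33.6 kcal/mol, with 1.90 Å for C5-C1 (bond order 0.79), 1.78 Å for C2-C9 (0.83).

From the point at 74% of that stretch the energy has 45.1 kcal/mol yet to fall to the minimum at the product end of the path. The calculation finds a reaction energy that comes to -78.7 kcal/mol between the minima at the two ends of the path, in electronic energy at B3LYP-D3(BJ)/def2-SVP in the gas phase.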